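In `Cl[c:8]1o[cH:7][cH:6][cH:4]1.c1coc(C[CH:3]=[O:1])c1>>Cl[C@@:8]12O[C@@H:7]([CH:6]=[CH:4]1)[C@H:3](Cc1ccco1)[O:1]2`, the chlorine atom sits on C8, the ring carbon next to the furan oxygen, while C7, on the other side of that oxygen, carries a hydrogen. C4 stands beside C8 and C6 beside C7, and each bears a hydrogen. In the second molecule, C3 is the aldehyde carbon: it bears O1, a hydrogen and a methylene link to another furan ring, which is drawn alike on both sides. Two bonds form, C7-C3 and C8-O1. C6-C4 rises to a double bond. C7-C6 drops to a single bond, C4-C8 drops to a single bond, and C3-O1 drops to a single bond. As drawn, C8 ends up carrying chlorine and two oxygens.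

As drawn, from left to right, this step is a hetero-Diels-Alder reaction of a diene with a heterodienophile.

The saddle point and the minima on both sides were optimised at B3LYP-D3(BJ)/def2-SVP, and every other level is a single point on those geometries. At the saddle point the reacting atoms form a ring of six atoms, and its shape is exo. Two questions stay open. How high is the barrier at each level, and what value does the reaction energy take at each?

Unless something else is named, barriers are counted from the separated molecules and given in electronic energy, in the gas phase, at B3LYP-D3(BJ)/def2-SVP. The starting number for this saddle point is a barrier of 20.8 kcal/mol at B3LYP-D3(BJ)/def2-SVP in the gas phase, in electronic energy, above the separated molecules. The first single point yields a barrier of 23.4 kcal/mol at B3LYP-D3(BJ)/def2-TZVP//B3LYP-D3(BJ)/def2-SVP in the gas phase, in electronic energy, above the separated molecules. Another level brings a barrier of 22.6 kcal/mol at ωB97X-D/6-311+G(d,p)//B3LYP-D3(BJ)/def2-SVP in the gas phase, in electronic energy, above the separated molecules. The calculation then arrives at a barrier of 24.7 kcal/mol at ωB97X-D/def2-TZVP//B3LYP-D3(BJ)/def2-SVP in the gas phase, in electronic energy, above the separated molecules. The series closes with a barrier of 21.8 kcal/mol at ωB97M-V/def2-TZVP//B3LYP-D3(BJ)/def2-SVP in the gas phase, in electronic energy, above the separated molecules.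

Now the two ends of the equation, product against reactants. Here the starting number is a reaction energy of 1.7 kcal/mol at B3LYP-D3(BJ)/def2-SVP in the gas phase, in electronic energy, between the separate, relaxed molecules of the two sides. The first single point yields a reaction energy of 5.6 kcal/mol at B3LYP-D3(BJ)/def2-TZVP//B3LYP-D3(BJ)/def2-SVP in the gas phase, in electronic energy, between the separate, relaxed molecules of the two sides. Next comes a reaction energy of -1.4 kcal/mol at ωB97X-D/6-311+G(d,p)//B3LYP-D3(BJ)/def2-SVP in the gas phase, in electronic energy, between the separate, relaxed molecules of the two sides. After that stands a reaction energy of 0.7 kcal/mol at ωB97X-D/def2-TZVP//B3LYP-D3(BJ)/def2-SVP in the gas phase, in electronic energy, between the separate, relaxed molecules of the two sides. The series closes with a reaction energy of -3.7 kcal/mol at ωB97M-V/def2-TZVP//B3LYP-D3(BJ)/def2-SVP in the gas phase, in electronic energy, between the separate, relaxed molecules of the two sides.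

How far do the single points stand from the level at which the geometry was optimised? In electronic energy in the gas phase, the change from B3LYP-D3(BJ)/def2-SVP to B3LYP-D3(BJ)/def2-TZVP//B3LYP-D3(BJ)/def2-SVP raises the barrier, counted from the separated molecules, by 2.6 kcal/mol. On the same reckoning, in electronic energy in the gas phase, the change from B3LYP-D3(BJ)/def2-SVP to ωB97X-D/6-311+G(d,p)//B3LYP-D3(BJ)/def2-SVP raises the barrier, counted from the separated molecules, by 1.8 kcal/mol. Finally, in electronic energy in the gas phase, the change from B3LYP-D3(BJ)/def2-SVP to ωB97X-D/def2-TZVP//B3LYP-D3(BJ)/def2-SVP raises the barrier, counted from the separated molecules, by 3.9 kcal/mol.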